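`Cc1ccc([C:5](=[O:4])[SiH3:8])cc1`

The reacting carbon C5 carries a methyl-substituted phenyl ring and a silyl group, and a carbonyl oxygen, O4, stands on the same carbon: `Cc1ccc([C:5](=[O:4])[SiH3:8])cc1>>Cc1ccc([C:5][O:4][SiH3:8])cc1`. As drawn, from left to right, this step is a 1,2-shift of silicon from carbon to oxygen in an acylsilane. The ring bears its methyl group para to C5. The left-hand molecule is a carbonyl compound in which silicon takes the place of the second carbon group of a ketone. Si8 carries three hydrogens, and its link to the rest of the molecule is the bond to C5. O4 has no bond to silicon on this side of the arrow. The right-hand molecule is an isomer of the left-hand one, in which O4 bridges C5 and Si8. C5 is drawn there with no hydrogen and no formal charge, and it lacks a bond to silicon: a carbene carbon. One bond is new on the product side: Si8-O4 forms. One bond is gone: Si8-C5 breaks. C5-O4 drops to a single bond, in place of the carbonyl double bond of the left-hand molecule. The class is one in which one molecule becomes another; both reaction energies are differences between the reactant and the product, each at its lowest located minimum, product side less reactant side; everything here is at B3LYP-D3(BJ)/def2-SVP in the gas phase, the geometries and harmonic frequencies too; each species counts as an ideal gas at 1 atm, 298.15 K. In electronic energy the reaction energy is 32.7 kcal/mol, in free energy 32.9 kcal/mol: this step's correction comes to +0.2 kcal/mol. The number of molecules stays the same, so translation and nearly all rotation carry over: the entropy term alone comes to +0.4 kcal/mol; the rest of the correction, -0.2 kcal/mol, is zero-point energy and thermal enthalpy. Whatever the class, over 14,077 computed steps in which one molecule becomes another, the largest with 26 non-hydrogen atoms, the median of the corrections is 0.0 kcal/mol and four in five fall between -1.7 kcal/mol and +2.8 kcal/mol; without a class to go by, the estimate is the electronic reaction energy itself, give or take 2.8 kcal/mol. Set apart as this class, 105 counted steps show a median correction of -0.8 kcal/mol, with -1.5 kcal/mol to -0.1 kcal/mol for four in five; the step told here stands over that range. For a further step of the class: take 0.8 kcal/mol off its electronic reaction energy to obtain the one in free energy; margin 0.7 kcal/mol, as far as that range reaches from the median; neither margin says how accurate a reaction energy is at this level: each measures the spread of the correction. Here the rule by the count of molecules leaves 32.7 kcal/mol as it stands, and the calculation gives 32.9 kcal/mol: a gap of 0.2 kcal/mol, inside that rule's margin of 2.8 kcal/mol. Worked with the class's median, 32.7 kcal/mol less 0.8 kcal/mol comes to 31.9 kcal/mol, 1.0 kcal/mol from the computed 32.9 kcal/mol, outside the class's margin of 0.7 kcal/mol; on this step the rule by the count of molecules is the closer of the two.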